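We begin with what the forecaster could see: the two structures, the list of bonds that change, the level, the medium and the question asked. It saw no number from the calculation. We write the step on the board as `C/[N:6]=[N:1]/N.C[CH2:9][CH:8]=O>>C[N:6]([N:1](N)[CH:8]=O)[CH2:9]C`. Partner A is `C[CH2:9][CH:8]=O`, which bears C8 and C9, and partner B is `C/[N:6]=[N:1]/N`, which bears N1 and N6.

Let us read the drawing slowly. In partner A, C8 carries the oxygen and is joined to C9, the methylene carbon of the ethyl group. In partner B, N1 and N6 are doubly bonded, N1 carries the amino group and N6 carries the methyl group. On the right of the arrow, C9 sits on N6, C8 sits on N1, and C8 still carries its oxygen. So C9-C8 breaks, C9-N6 and C8-N1 form, and N1-N6 drops to a single bond. The reacting atoms C9, C8, N1 and N6 make a ring of four atoms at the transition state.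

The forecaster reasoned that this four-centre transfer would be costly. C9 would have to be bonded partly to C8 and N6 at once, and the forecaster thought that bridge poorly stabilised for a saturated carbon. It expected the migration to dominate the barrier. The forecaster expected C9-C8 to be strongly stretched at the transition state. It reasoned that C9 would sit closer to C8 than to N6, so that C9-N6 would be the longer contact. With one bond extended and the other incomplete, the transition state should be neither clearly early nor clearly late, and the forecaster concluded that it would be central.

Now we turn to the calculation, and we take the height of the step to begin with. Barriers are counted from the complex of the two partners; unless something else is named they are given in electronic energy, in the gas phase, at M06-2X/def2-TZVP//B3LYP-D3(BJ)/def2-SVP. For this step the calculation finds a barrier in electronic energy above the complex of the two partners at M06-2X/def2-TZVP//B3LYP-D3(BJ)/def2-SVP in the gas phase that comes to 92.9 kcal/mol. The blind forecast of 58.0 kcal/mol for the barrier in electronic energy above the complex of the two partners at M06-2X/def2-TZVP//B3LYP-D3(BJ)/def2-SVP in the gas phase came out 34.9 kcal/mol too low. The two ends of the path are separated by a -6.6 kcal/mol reaction energy in electronic energy between the minima at the two ends of the path at M06-2X/def2-TZVP//B3LYP-D3(BJ)/def2-SVP in the gas phase. The saddle point has a single imaginary frequency of 841i cm-1, and the path has a single stage.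

Next we go to the geometry, beginning with the breaking bond. It starts from C9-C8 measuring 1.51 Å at the reactant end of the path and the optimised saddle point has C9-C8 measuring 2.06 Å at the transition state. The forecast of 2.05 Å for C9-C8 came out 0.01 Å too short, which counts as a hit. The new contact to N6 ends up as C9-N6 measuring 1.46 Å at the product end of the path, and the saddle point has C9-N6 measuring 2.36 Å at the transition state. The forecast of 2.15 Å for C9-N6 came out 0.21 Å too short. The other new bond has C8-N1 measuring 1.37 Å at the product end of the path and, at the saddle point, C8-N1 measuring 1.65 Å at the transition state.

Lengths alone leave us wanting electronic measures. By bond order is meant the Wiberg bond order in the IAO basis, by charge the IAO charge, at B3LYP-D3(BJ)/def2-SVP. The saddle point carries a bond order of 0.45 for C9-C8 at the transition state, a bond order of 0.64 for C8-N1 and a bond order of 0.25 for C9-N6. The nitrogen pair stands at a bond order of 1.28 for N1-N6. On the atoms, N6 carries -0.23 e on N6 at the reactant end of the path and then -0.10 e on N6 at the transition state. Between the partners, partner B has given up 0.07 e of charge at the transition state, and partner A has taken up 0.07 e of charge at the transition state. The frontier orbitals of the two partners go on the board next. The gap from the HOMO of partner B to the LUMO of partner A at B3LYP-D3(BJ)/def2-SVP, 5.6 eV, is smaller than the gap from the HOMO of partner A to the LUMO of partner B at B3LYP-D3(BJ)/def2-SVP, 6.7 eV.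

What does the motion over the saddle point look like? C9-C8 makes up 52% of the stretching of the three forming and breaking bonds in the imaginary mode, and C8-N1 makes up 42% of the stretching of the three forming and breaking bonds in the imaginary mode. In the same picture, along the path C9-C8 and C8-N1 change together.

How far has each bond come? C9-C8 has made 56% of its change in bond order at the transition state. C8-N1 has made 54% of its change in bond order, and C9-N6 has made 25% of its change in bond order. The three forming and breaking bonds have made 45% of their change in bond order on average. On the look of the saddle point as a whole, the blind forecast that the transition state would be central holds: the saddle point is central.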